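`N#C[C:6]#[N+:8][O-:1].C[C:4](C)=[CH:3]C#N>>C[C:4]1(C)[C:6](C#N)=[N:8][O:1][C@H:3]1C#N`

`N#C[C:6]#[N+:8][O-:1].C[C:4](C)=[CH:3]C=O>>C[C:4]1(C)[C:6](C#N)=[N:8][O:1][C@H:3]1C=O`

Taken from left to right as drawn, the one reaction is a 1,3-dipolar cycloaddition of a nitrile oxide to an alkene and so is the other.

The single change between the two structures is the group on C3: a cyano group in the cyano member, a formyl group in the formyl member. On the left-hand side of each reaction stand two separate molecules. One is the same in both members: a nitrile oxide whose chain runs from C6, which bears a cyano group, through N8, with a formal positive charge, to O1, with a formal negative charge. The other is an alkene with a double bond C4-C3, where C4 bears two methyl groups and C3 bears one hydrogen and the changed group. On the right-hand side of each stands a single molecule with a five-membered ring of C3, C4, C6, N8 and O1. Two bonds are new there in both members, C6-C4 and O1-C3. No bond is gone entirely from the drawing: C4-C3 drops to a single bond, C6-N8 is triple on the left-hand side and double on the right-hand side, and the formal charges on N8 and O1 are gone. The changed group sits on C3 on both sides, directly on an atom whose bonds change: on a carbon of the double bond on the left-hand side, and on the ring carbon bound to O1 and C4 on the right-hand side.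

Lower means further towards the negative; at 1.0 kcal/mol or less apart, two reaction energies are too close to call; one definition serves both members: right-hand side less left-hand side, taken between the separate, relaxed molecules of the two sides; reactants and products keep the structures optimised at B3LYP-D3(BJ)/def2-SVP, at whichever level their energy is computed; the reaction energies compared are electronic ones, for the gas phase.

The reaction energies at B3LYP-D3(BJ)/def2-SVP are -30.3 kcal/mol (the cyano member) and -34.4 kcal/mol (the formyl member); the two differ by 4.1 kcal/mol, with the formyl member the lower.

For the reaction energy at ωB97M-V/def2-TZVP the calculation returns -42.1 kcal/mol for the cyano member and -47.7 kcal/mol for the formyl member: a difference of 5.6 kcal/mol, and the formyl member lies lower.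

Run the formyl member's reaction forwards and the cyano member's backwards, on paper: the energy of that exchange is the formyl member's reaction energy less the cyano member's.

Between B3LYP-D3(BJ)/def2-SVP and ωB97M-V/def2-TZVP the shifts in reaction energy are -11.8 kcal/mol for the cyano member, -13.3 kcal/mol for the formyl member; that takes the difference from -4.1 kcal/mol to -5.6 kcal/mol: a change of 1.5 kcal/mol.

The count for this class covers 865 pairs built from 961 reactions: signs aside, the median is 7.1 kcal/mol for a reaction energy's shift and 0.5 kcal/mol for a difference's change, and 1.1 kcal/mol bounds the change in eight pairs out of ten; a lower member is named at B3LYP-D3(BJ)/def2-SVP in 624 pairs; at ωB97M-V/def2-TZVP that member stays lower in 542, gives way in none, and the call is too close in 82; this pair is part of that count.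

If a further pair from the class is to be judged, the difference at B3LYP-D3(BJ)/def2-SVP serves as the estimate at ωB97M-V/def2-TZVP, to within 1.1 kcal/mol eight times out of ten; in 542 of the 624 ranked pairs the lower member stays the same; the 0.5 kcal/mol of a difference compares with 7.1 kcal/mol for a reaction energy on its own: at least double; the counts compare one setting with the other and give no verdict on either level.

Carried over unchanged, this pair's difference would be off by 1.5 kcal/mol, outside the 1.1 kcal/mol allowed; the formyl member stays the lower member, at B3LYP-D3(BJ)/def2-SVP and at ωB97M-V/def2-TZVP.

How often such an estimate holds was counted on some computed cases of the class; for further cases it may hold less often.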